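`CCC(=O)[C:1]1=[CH:5][O:2][C:7]1(C)C>>CCC(=O)[C:1]([CH:5]=[O:2])=[C:7](C)C`

`C[C:7]1(C)[O:2][CH:5]=[C:1]1c1c(F)c(F)c(F)c(F)c1F>>C[C:7](C)=[C:1](c1c(F)c(F)c(F)c(F)c1F)[CH:5]=[O:2]`

Read from left to right, both reactions drawn here are of one class: each is a four-electron ring opening of a 2H-oxete.

The single change between the two structures is the group on C1: the propanoyl member has a propanoyl group there, the pentafluorophenyl member a pentafluorophenyl ring. Rest of the reactant: identical. Each reactant is a four-membered ring of C1, C5, O2 and C7, so three carbons and one oxygen. C1 and C5 share the ring's double bond, C5 carries one hydrogen and is bonded to O2, and C7 carries two methyl groups and sits between O2 and C1.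

Same bond changes in both members. O2-C7 breaks, and the ring opens. That is the one bond lost, and no two atoms that were apart become bonded. C1-C7 rises to a double bond, O2-C5 rises to a double bond, and C5-C1 drops to a single bond.

Where the changed group sits, exactly: on C1. C1 is no end of the breaking bond, but it is the direct neighbour of C7, which is one end, and it stands in both carbon-carbon bonds that change drawn order. In the propanoyl member, the atom attached to C1 is a ketone carbonyl carbon. In the pentafluorophenyl member, it is a ring carbon, and each of the other five ring carbons bears a fluorine.

Each product is open-chain: C5 is now a formyl carbon with O2 as its oxygen, C7 still has both methyl groups, and the varied group stays on C1.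

The level and the medium stay the same throughout: B3LYP-D3(BJ)/def2-SVP, in the gas phase; each structure is optimised at B3LYP-D3(BJ)/def2-SVP, and the harmonic frequencies are computed on it at the same level; the zero of both barriers is the reactant at its lowest located minimum; gaps of 1.0 kcal/mol or less are left uncalled; to get the zero-point-corrected energy, the harmonic vibrations' zero-point energy is added to the electronic energy.

For the propanoyl member the barrier in electronic energy is 19.7 kcal/mol, for the pentafluorophenyl member it is 23.9 kcal/mol; the gap is 4.2 kcal/mol, and the lower barrier is the propanoyl member's.

In the zero-point-corrected energy, the propanoyl member has a barrier of 17.9 kcal/mol and the pentafluorophenyl member one of 22.0 kcal/mol, a gap of 4.1 kcal/mol with the propanoyl member as the lower.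

With the change of the kind of energy the propanoyl member's barrier moves by -1.8 kcal/mol and the pentafluorophenyl member's by -1.9 kcal/mol; the gap between the two, counted as the pentafluorophenyl member's barrier less the propanoyl member's, changes from +4.2 kcal/mol to +4.1 kcal/mol, by 0.1 kcal/mol.

Across 368 counted pairs of 264 reactions in this class, a gap moves by 0.1 kcal/mol in the median where a barrier moves by 1.8 kcal/mol (sizes alone), and by 0.3 kcal/mol or less in eight pairs of ten; counted over the 296 pairs whose gap is called in electronic energy: the same order in the zero-point-corrected energy in 291, the other order in none, too close to call in 5; this pair is one of those counted.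

With a further pair of the class in view, take the gap in electronic energy as the estimate of the gap in the zero-point-corrected energy, usually to within 0.3 kcal/mol; the barriers themselves move at least twice as far: 1.8 kcal/mol in the median against 0.1 kcal/mol; the 0.3 kcal/mol comes from the spread of the gaps' moves and holds nothing of the error of the harmonic treatment.

The gap of this pair moves by 0.1 kcal/mol, which lies within the 0.3 kcal/mol of eight in ten; the propanoyl member has the lower barrier in electronic energy and in the zero-point-corrected energy alike: the order holds.

How often such an estimate holds was counted on some computed cases of the class; for further cases it may hold less often.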